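Which atoms join in this step, and what happens to the bonds around them?

Start with the groups at the reacting atoms in `c1ccc(O[C:5](=[CH2:7])[N-:6][N+:4]#[C:8]c2ccccc2)cc1>>c1ccc(O[C:5]2=[N:6][N:4]=[C:8](c3ccccc3)[CH2:7]2)cc1`. A phenyl ring sits on C8, the carbon at the end of the triple bond to N4. C7 is a methylene end with two hydrogens and a double bond to C5. C5 carries a phenoxy group through its oxygen, and it is also bonded to N6. N6 carries the formal negative charge and N4 the formal positive one, and the two nitrogens are bonded to each other. The reactant is an open chain with C7 at one end of the reacting part and C8 at the other.

The step drawn here, read from left to right, is a 1,5-electrocyclisation of an N-vinyl nitrile imine.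

The product is a neutral five-membered ring of three carbons and two nitrogens, with the phenoxy group and the phenyl ring as its two substituents. C8-C7 is the new bond: one bond forms, joining the two ends of the chain, and none breaks. C5-C7 drops to a single bond, and N6-C5 rises to a double bond. C8-N4, triple in the reactant, is drawn double in the product. In the product C8 has three neighbours, the phenyl ring, N4 and C7, and C7 is bonded to both C5 and C8 as the saturated member of the ring. Neither N4 nor N6 carries a formal charge in the product.

Only the level of the energy changes: the geometries are those of B3LYP-D3(BJ)/def2-SVP; electronic energies in the gas phase are used throughout; reaction energies are differences between the reactant and the product, each at its lowest located minimum. This step's reaction energy is -39.6 kcal/mol at B3LYP-D3(BJ)/def2-SVP and -49.5 kcal/mol at ωB97M-V/def2-TZVP; the shift is -9.9 kcal/mol. Within the class, over 133 counted steps, the shift has its median at -11.2 kcal/mol; -12.4 kcal/mol to -10.3 kcal/mol holds eight of ten; this step is among those counted and lies over that span. As to a further step of the class, its reaction energy at B3LYP-D3(BJ)/def2-SVP less 11.2 kcal/mol stands for the one at ωB97M-V/def2-TZVP, usually to within 1.2 kcal/mol, that span's farthest reach from its median; what the margin covers is the shift's spread among the counted steps, not the error of either level. Applied to this step, the rule turns -39.6 kcal/mol into -50.8 kcal/mol (less 11.2 kcal/mol), against -49.5 kcal/mol at ωB97M-V/def2-TZVP, a gap of 1.3 kcal/mol, outside the margin.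

How often such an estimate holds was counted on some computed cases of the class; for further cases it may hold less often.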